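`[H]/N=[C:2](\[C:4]#C)[NH:7][C:3](C)=O`

The ring of four atoms in which the bonds change at the saddle point runs from C2 through C4, C3 and N7 back to C2, in the step `[H]/N=[C:2](\[C:4]#C)[NH:7][C:3](C)=O>>C#[C:4][C:3](C)=O.N=[C:2]=[NH:7]`. This step is classed by the bonds that change in it: a carbon-carbon bond forms, a carbon-carbon bond breaks, a carbon-nitrogen bond breaks and a carbon-nitrogen single bond becomes a double bond; the other members are steps that start from one molecule, taken from two public data sets and computed anew, that share this pattern. For the class it counts which bonds change and which of them share an atom, nothing else in the molecule; no member has more than 10 non-hydrogen atoms. The reactant is one open-chain molecule, an acylated amidine. C2 bears an imine nitrogen by a double bond, with one hydrogen on that nitrogen, and it bears the ethynyl group through C4 and the nitrogen N7 by single bonds. N7 carries one hydrogen and joins C2 to C3, the carbonyl carbon of an acetyl group, which holds its oxygen by a double bond and a methyl group by a single bond. C4 is the inner carbon of the carbon-carbon triple bond, and the terminal alkyne carbon beyond it carries one hydrogen. In the drawing, C3 and C4 are separated by N7 and C2. C3-C4 forms. C2-C4 breaks and N7-C3 breaks in the same step, and N7-C2 rises to a double bond. One molecule gives two: in the ethynyl methyl ketone C3 now bears C4 in place of N7, and in carbodiimide C2 stands between two double bonds to nitrogen, each nitrogen bearing one hydrogen. In this class one molecule passes through the saddle point; its barriers here are measured from the minimum at the reactant end of the path, at B3LYP-D3(BJ)/def2-SVP, gas phase, on that level's own geometries and harmonic frequencies. The zero-point energy is the vibrational energy left at absolute zero; the saddle point's share less the starting point's is added to the electronic barrier. The electronic barrier of this step, 80.5 kcal/mol, becomes 76.1 kcal/mol with zero-point energy: the correction amounts to -4.4 kcal/mol. 151 steps of the class are counted: their median correction is -3.2 kcal/mol, and four of five run from -4.2 kcal/mol to -2.4 kcal/mol; this step's correction lies under that range. Taking 3.2 kcal/mol off the electronic barrier of each of these steps gave the one with zero-point energy to within 1.0 kcal/mol in at least four cases in five: the margin to keep. For this step the median correction gives 77.3 kcal/mol, the computed barrier 76.1 kcal/mol: a gap of 1.2 kcal/mol, outside the margin.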